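Bonds to make in `CC(=O)[N-:9][N+:5](C)=[CH2:2].Br[C:3]#[CH:1]>>CC(=O)[N:9]1[N:5](C)[CH2:2][C:3](Br)=[CH:1]1`: C2-C3 and N9-C1. The step drawn here, read from left to right, is a 1,3-dipolar cycloaddition of an azomethine imine to an alkyne. The azomethine imine `[CH2:2]=[N+:5](C)[N-:9]C(C)=O` reacts through a chain of three atoms: N9, N5 and C2. N9 is the terminal nitrogen, with a formal negative charge and an acetyl group joined through its carbonyl carbon. N5 is the central nitrogen, with a formal positive charge and a methyl group, and it is double-bonded to C2, a methylene end. The alkyne `[CH:1]#[C:3]Br` brings two carbons: C3 carries the bromine and C1 carries a hydrogen. The methylene carbon C2 bonds to the bromine-bearing C3, and N9 bonds to the hydrogen-bearing C1. C2-N5 drops to a single bond, and C3-C1 drops from a triple bond to a double bond. Both formal charges are gone in the product `CC(=O)[N:9]1[CH:1]=[C:3](Br)[CH2:2][N:5]1C`, a five-membered ring of N9, N5, C2, C3 and C1. The level is B3LYP-D3(BJ)/def2-SVP throughout, and the kind of energy is electronic; no structure was relaxed in a solvent model: each such model acts on the gas-phase geometries as they are; each barrier stands above the separated molecules. For this step the calculation gives a barrier of 7.2 kcal/mol in the gas phase and of 9.5 kcal/mol in a conductor-like polarizable continuum model of acetonitrile, and the shift is +2.3 kcal/mol. Looking at all 187 counted steps of this class, eight of ten shifts lie from +1.7 kcal/mol to +5.7 kcal/mol, around a median of +3.1 kcal/mol; this step belongs to those counted and lies within that span. Turning to a further step of this class, to get the barrier in the conductor-like model of acetonitrile, add 3.1 kcal/mol to the one in the gas phase; the margin that goes with the estimate is 2.6 kcal/mol, the span's greatest distance from the median; the margin speaks of the shift alone and leaves open whether the continuum model is right; more than half of the median shift is margin here (2.6 kcal/mol of 3.1 kcal/mol): the direction carries to a further step, the size much less so. Worked through for this step, 7.2 kcal/mol plus 3.1 kcal/mol equals 10.3 kcal/mol, while the conductor-like model of acetonitrile gives 9.5 kcal/mol, so that 0.8 kcal/mol lies between the two, inside the margin; without the 3.1 kcal/mol of the rule the gap is 2.3 kcal/mol.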